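`N#Cc1cccc(C[N+:1]([B-:3](F)(F)[CH2:8][CH:4]=[CH2:5])=[CH2:7])c1>>N#Cc1cccc(C[N:1]([B:3](F)F)[CH2:7][CH2:5][CH:4]=[CH2:8])c1`

`CCC(=O)C[N+:1]([B-:3](F)(F)[CH2:8][CH:4]=[CH2:5])=[CH2:7]>>CCC(=O)C[N:1]([B:3](F)F)[CH2:7][CH2:5][CH:4]=[CH2:8]`

The two reactions shown share their class: either one, taken from left to right as drawn, is a transfer of the allyl group from boron to the imine carbon within the adduct of an allylborane with an imine, over a ring of six, giving an aminoborane.

The 3-cyanophenyl member and the propanoyl member share the same reacting atoms under the same labels, and one account of the bonds covers both. On the left-hand side of each, B3 carries two fluorines and is bonded to N1, with a formal minus charge on B3 and a formal plus charge on N1. N1 is double-bonded to the methylene carbon C7. B3 also holds a three-carbon chain through its methylene end C8, and that chain has its double bond between C4 and C5. On the right-hand side both formal charges are gone, and B3 has three bonds: to N1 and to the two fluorines. The new bond on that side is C5-C7, and C8-B3 is gone. N1-C7 drops to a single bond. C5-C4 drops to a single bond as well, and C4-C8 rises to a double bond. The chain on N1 now runs through C7, C5 and C4 and ends in the methylene carbon C8.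

The one thing changed from member to member is the group on the unlabelled methylene carbon attached to N1. In the 3-cyanophenyl member that carbon carries a 3-cyanophenyl group, and in the propanoyl member it carries a propanoyl group. On both sides of both reactions that methylene carbon lies between the group and N1.

Structures are not part of the comparison: reactants and products are those optimised at B3LYP-D3(BJ)/def2-SVP for both levels; gas phase and electronic energy are common to the four reaction energies; right-hand side less left-hand side, taken between the reactant and the product, each at its lowest located minimum: that is either member's reaction energy; reaction energies are ranked with their signs, the more negative being the lower, and not ranked at 1.0 kcal/mol or less apart.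

Taken at B3LYP/def2-SVP, the reaction energy is -23.8 kcal/mol in the 3-cyanophenyl member's case and -25.4 kcal/mol in the propanoyl member's: a difference of 1.6 kcal/mol, and the propanoyl member lies lower.

At B3LYP-D3(BJ)/def2-SVP the reaction energy of the 3-cyanophenyl member is -25.5 kcal/mol and that of the propanoyl member -25.5 kcal/mol, one and the same value to the tenth: no lower member is named.

The difference, the propanoyl member's reaction energy less the 3-cyanophenyl member's, is what a formal exchange would cost or give: the propanoyl member's reaction forwards together with the 3-cyanophenyl member's backwards.

As the level changes, the 3-cyanophenyl member's reaction energy shifts by -1.7 kcal/mol, the propanoyl member's by -0.1 kcal/mol; that takes the difference from -1.6 kcal/mol to 0.0 kcal/mol: a change of 1.6 kcal/mol.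

The count for this class covers 182 pairs built from 134 reactions: one reaction energy shifts by 0.6 kcal/mol and a pair's difference by 0.6 kcal/mol (median sizes); in eight pairs out of ten the difference changes by 1.5 kcal/mol at most; of 123 pairs with a lower member at B3LYP/def2-SVP, that member is still the lower at B3LYP-D3(BJ)/def2-SVP in 85, the other one in 3, and the call is too close in 35; this pair is one of the pairs counted for the class.

For one more pair from the class, carry the difference at B3LYP/def2-SVP over unchanged; eight times out of ten the difference at B3LYP-D3(BJ)/def2-SVP lies within 1.5 kcal/mol of that; the ranking is kept in 85 of 123 ranked pairs; single reaction energies are shifted no more than differences in this class: 0.6 kcal/mol against 0.6 kcal/mol in the median; the accuracy of either level is not what these counts test.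

This pair's own difference changes by 1.6 kcal/mol between the two settings, outside the rule's 1.5 kcal/mol; at B3LYP/def2-SVP the lower reaction energy belongs to the propanoyl member; at B3LYP-D3(BJ)/def2-SVP the call is too close.

How often such an estimate holds was counted on some computed cases of the class; for further cases it may hold less often.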